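`N#C[C:7]([CH:4]=[CH2:5])=[CH2:6].C1CC1[CH:1]=[S:2]`

I start with the ring of six reacting atoms: C1, S2, C5, C4, C7 and C6. The step as drawn is `N#C[C:7]([CH:4]=[CH2:5])=[CH2:6].C1CC1[CH:1]=[S:2]>>N#C[C:7]1=[CH:4][CH2:5][S:2][C@H:1](C2CC2)[CH2:6]1`. As drawn, from left to right, this step is a hetero-Diels-Alder reaction of a diene with a thiocarbonyl compound.

C7 carries the cyano group. C1 carries the cyclopropyl group and is double-bonded to S2. On the diene, C5 and C6 are the two ends. C6-C1 forms. C5-S2 forms. C7-C4 rises to a double bond. C6-C7 drops to a single bond. C4-C5 drops to a single bond. C1-S2 drops to a single bond. The transition state is endo, with cyclopropyl as the reference group.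

That is one saddle point. How high is it? Which kind of energy am I quoting when I say "the barrier"? And how far does the figure move when I swap one kind for the next?

I fix my convention now: energies are given in electronic energy at ωB97M-V/def2-TZVP//B3LYP-D3(BJ)/def2-SVP in the gas phase and a barrier is counted from the separated molecules, unless something else is named. Starting from bare electronic energy, the calculation gives a barrier of 11.4 kcal/mol at ωB97M-V/def2-TZVP//B3LYP-D3(BJ)/def2-SVP in the gas phase, in electronic energy, above the separated molecules.

I take the other kinds in turn. Zero-point energy is the vibrational energy that a molecule keeps even in its ground state. With that term in, I get a barrier of 12.7 kcal/mol at ωB97M-V/def2-TZVP//B3LYP-D3(BJ)/def2-SVP in the gas phase, in electronic energy with zero-point energy, above the separated molecules. Enthalpy is my next stop, and I write down a barrier of 12.1 kcal/mol at ωB97M-V/def2-TZVP//B3LYP-D3(BJ)/def2-SVP in the gas phase, in enthalpy, above the separated molecules. Free energy is the next kind, and I note a barrier of 25.7 kcal/mol at ωB97M-V/def2-TZVP//B3LYP-D3(BJ)/def2-SVP in the gas phase, in free energy (harmonic, 1 atm), above the separated molecules.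

Now the low modes. With Grimme's treatment I have a barrier of 26.3 kcal/mol at ωB97M-V/def2-TZVP//B3LYP-D3(BJ)/def2-SVP in the gas phase, in free energy (low modes after Grimme, 1 atm), above the separated molecules.

Now the standard state. Back on harmonic modes, the molar standard state brings me to a barrier of 23.8 kcal/mol at ωB97M-V/def2-TZVP//B3LYP-D3(BJ)/def2-SVP in the gas phase, in free energy (harmonic, 1 M), above the separated molecules. With Grimme's low modes and the molar standard state, I land on a barrier of 24.5 kcal/mol at ωB97M-V/def2-TZVP//B3LYP-D3(BJ)/def2-SVP in the gas phase, in free energy (low modes after Grimme, 1 M), above the separated molecules.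

Where does the step lead? The path shows a reaction energy of -34.0 kcal/mol at B3LYP-D3(BJ)/def2-SVP in the gas phase, in electronic energy, between the minima at the two ends of the path. The step has a reaction energy of -37.5 kcal/mol at ωB97M-V/def2-TZVP//B3LYP-D3(BJ)/def2-SVP in the gas phase, in electronic energy, between the minima at the two ends of the path.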